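Which bonds change in `C[C:7]#[N+:1][CH-:6]/[C:5](C)=[N:4]/c1ccccc1F>>C[c:7]1[n:1][cH:6][c:5](C)[n:4]1-c1ccccc1F`, and how high is its barrier?

The step drawn here, read from left to right, is a ring closure of a C-imidoyl nitrile ylide to an imidazole.

C7-N4 has to be made, and it is the one new bond of the step; no bond breaks. Three other bonds change their order between atoms that stay linked: C7-N1, C5-N4 and C6-C5.

The reactant is an open chain whose backbone runs C7, N1, C6, C5, N4, and the new bond joins its two ends. C7 carries a methyl group and is triple-bonded to N1. N1 bears the formal positive charge and has a single bond to C6. C6 bears one hydrogen and the formal negative charge, and a single bond links it to C5. C5 carries the second methyl group and has a double bond to N4. N4 carries the aryl group, a phenyl ring with fluorine on the carbon next to the one bonded to N4.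

In the product, a neutral imidazole, C7-N4 closes a five-membered ring of N4, C7, N1, C6 and C5, and both formal charges are gone. C7-N1, triple in the reactant, and C5-N4, double in the reactant, are now bonds of that ring, and C6-C5 gains double-bond character. C7 now stands bonded to both ring nitrogens and keeps its methyl group, while N4 bears the fluorophenyl group and has two ring bonds.

Electronic energies in the gas phase, barriers from the reactant at its lowest located minimum; both levels on geometries from B3LYP-D3(BJ)/def2-SVP.

At B3LYP-D3(BJ)/def2-SVP this step's barrier is 1.3 kcal/mol, at B3LYP-D3(BJ)/def2-TZVP 1.8 kcal/mol: a move by +0.5 kcal/mol.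

In its class, 42 steps computed alike, the same change comes to +0.4 kcal/mol in the median and to between -0.1 kcal/mol and +0.7 kcal/mol in eight of ten: this step lies inside that span.

The class's median move, +0.4 kcal/mol, is small: what counts on a next step of this class computed alike is the allowance: the barrier at B3LYP-D3(BJ)/def2-SVP with the median added came within 0.5 kcal/mol of the barrier at B3LYP-D3(BJ)/def2-TZVP in eight of ten or more of these steps.

This step's own sum, 1.7 kcal/mol, misses its barrier at B3LYP-D3(BJ)/def2-TZVP by 0.1 kcal/mol: within the allowance; taken as it is, the barrier at B3LYP-D3(BJ)/def2-SVP misses that at B3LYP-D3(BJ)/def2-TZVP by 0.5 kcal/mol; this step is itself among the 42 steps counted.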